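What the forecaster could see was the drawn reaction, the bonds that change, the level and the medium. What it could not see was any number of the calculation. The drawn reaction is `C[C:2]#[N+:4][CH2-:7].COC(=O)[CH:9]=[CH2:6]>>COC(=O)[C@@H:9]1[CH2:7][N:4]=[C:2](C)[CH2:6]1`. As drawn, from left to right, this step is a 1,3-dipolar cycloaddition of a nitrile ylide to an alkene. Partner A is `[CH2-:7][N+:4]#[C:2]C`, which bears C2, N4 and C7, and partner B is `[CH2:6]=[CH:9]C(=O)OC`, which bears C6 and C9. Two bonds form, C2-C6 and C7-C9, and C6-C9 drops to a single bond. The ring of the product holds five atoms, four of carbon and one of nitrogen. The ester group stays on C9 and the methyl group stays on C2.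

Which ends of the partners should do the work? The forecaster expected C2 to be the main nucleophilic end of partner A. It reasoned that the ester group would polarise partner B and make C6 the electrophilic site. The forecaster expected C2-C6 to be the shorter forming bond at the transition state. It expected C7-C9 to be considerably longer.

How high should the climb be, and where on the path should the transition state lie? The forecaster judged the ylide to be very reactive. It thought the methyl group on C2 would stabilise the ylide only mildly. It expected a low intrinsic barrier for that reason. It expected the organising of the two partners to add a cost on top of that. The forecaster reasoned that a strongly exergonic step with so reactive a partner should have an early transition state. It guessed a figure for the barrier and a length for each forming bond.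

How high is the barrier in the calculation? The setting, unless another is named: free energy (harmonic, 1 M), ωB97M-V/def2-TZVP//B3LYP-D3(BJ)/def2-SVP, the gas phase, with a barrier measured from the complex of the two partners. For this step, keeping the structures of the saddle point and of the minima on both sides as B3LYP-D3(BJ)/def2-SVP gave them, the barrier in free energy (harmonic, 1 M) above the complex of the two partners in the gas phase is 3.3 kcal/mol at B3LYP-D3(BJ)/def2-SVP, 4.2 kcal/mol at B3LYP/6-31G(d), 4.6 kcal/mol at M06-2X/def2-TZVP, 2.1 kcal/mol at PBE0-D3(BJ)/def2-SVP and 4.6 kcal/mol at ωB97M-V/def2-TZVP. The blind forecast of 10.0 kcal/mol for the barrier in free energy (harmonic, 1 M) above the complex of the two partners at ωB97M-V/def2-TZVP//B3LYP-D3(BJ)/def2-SVP in the gas phase was 5.4 kcal/mol too high.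

What lies at the far end of the path? The calculation arrives at a reaction energy that comes to -66.9 kcal/mol in free energy (harmonic, 1 M) between the minima at the two ends of the path at ωB97M-V/def2-TZVP//B3LYP-D3(BJ)/def2-SVP in the gas phase.

How long are the forming bonds at the saddle point? The optimised structure has a C2-C6 distance of 2.38 Å at the transition state. The forecast of 2.15 Å for C2-C6 was 0.23 Å too short. The other forming bond stands at a C7-C9 distance of 2.76 Å. The forecast of 2.50 Å for C7-C9 was 0.26 Å too short. Where the ring has closed, the calculation has a C2-C6 distance of 1.52 Å at the product end of the path and a C7-C9 distance of 1.57 Å.

What does each partner pay to reach that shape? The electronic distortion energy of partner A at B3LYP-D3(BJ)/def2-SVP in the gas phase, 5.6 kcal/mol, is larger than that of partner B, 2.1 kcal/mol. The same saddle point also carries an electronic interaction energy of -12.0 kcal/mol between the two distorted partners at the transition state at B3LYP-D3(BJ)/def2-SVP in the gas phase.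

How do the orbitals of the partners stand to each other? Partner A offers the HOMO of partner A at -5.3 eV at B3LYP-D3(BJ)/def2-SVP and the LUMO of partner A at -0.1 eV at B3LYP-D3(BJ)/def2-SVP. Partner B offers the HOMO of partner B at -7.6 eV at B3LYP-D3(BJ)/def2-SVP and the LUMO of partner B at -1.4 eV at B3LYP-D3(BJ)/def2-SVP. Across the pair, the gap from the HOMO of partner B to the LUMO of partner A at B3LYP-D3(BJ)/def2-SVP, 7.5 eV, is larger than the gap from the HOMO of partner A to the LUMO of partner B at B3LYP-D3(BJ)/def2-SVP, 3.9 eV.

Does charge pass between the partners? The charges are IAO charges and the bond orders are of Wiberg's kind, in the IAO basis, at B3LYP-D3(BJ)/def2-SVP. In the optimised structure, partner A has given up 0.19 e of charge at the transition state, and partner B has taken up 0.19 e of charge at the transition state.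

How far have the bonds come at the saddle point? The calculation assigns C2-C6 with a bond order of 0.24 at the transition state and C7-C9 with a bond order of 0.13. Inside the partners stand C6-C9 with a bond order of 1.67 and C7-N4 with a bond order of 1.51. C2-C6 stands at 19% of its change in bond order, and C7-C9 stands at 11% of its change in bond order. On average the two forming bonds stand at 15% of their change in bond order, with a synchronicity of 0.74 at the transition state. As for the place of this saddle point on the path, the blind forecast that the transition state would be early holds: this is an early transition state.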